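Notes to self on the isobutene insertion. What the forecaster could see: the two reactants `C[C:7](C)=[CH2:2]` and `N[N:4](O)[CH:8]=O`, the product `C[C:7](C)([CH:8]=O)[CH2:2][N:4](N)O`, the list of bonds that change, and the method. What it could not see: any length, bond order or energy from the calculation.

Reading the drawings myself. In the reactants N4 carries an amino group, a hydroxy group and the formyl carbon C8. In the product C8 sits on C7, which also bears the two methyl groups, and N4 sits on the methylene carbon C2. So C7-C8 forms, C2-N4 forms, N4-C8 breaks, and C7-C2 drops to a single bond. The reacting atoms make a ring of four atoms at the transition state.

Now the forecast. The forecaster reasoned that a four-centre addition of a single bond to an alkene has unfavourable orbital symmetry, and that no catalyst or strong polarisation would help. It expected a very high barrier on those grounds. The forecaster thought the amino and hydroxy groups on N4 would weaken the bond to C8. It reasoned that the two methyl groups would stabilise whatever cationic or radical character might develop at C7. Both points should take something off the barrier it guessed. For the lengths, the forecaster argued that C7 should keep its contact to C8 long, because C7 becomes quaternary. The terminal C2 was expected to come closer to N4. The forecaster judged that four-centre saddle points usually have stretched breaking bonds and partly made new ones, so it guessed a central transition state.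

The saddle point and the energies are the RGD1 data set's: electronic energies at B3LYP-D3/TZVP in the gas phase, each side as the set optimised it, each molecule on its own. The set assigned the saddle point to this reaction with a trained classifier and reports no path followed from it at a DFT level. Bond orders (Wiberg, IAO basis) and IAO charges are ours, at B3LYP-D3(BJ)/def2-SVP on the set's geometries.

Geometry comes before energy in these notes. The optimised saddle point has C7-C8 measuring 1.96 Å at the transition state. On that carbon-carbon contact, the forecast of 2.25 Å for C7-C8 came out 0.29 Å too long. The carbon-nitrogen contact comes next, with C2-N4 measuring 2.00 Å. The forecast of 1.95 Å for C2-N4 came out 0.05 Å too short, which counts as a hit. The breaking bond appears with N4-C8 measuring 1.58 Å, and its Wiberg analysis yields a bond order of 0.78 for N4-C8. For the two new bonds, the bond order of C7-C8 at the transition state, 0.45, and that of C2-N4, 0.41, are about the same. The former double bond shows a bond order of 1.31 for C7-C2 at the transition state.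

How far has each bond come? C7-C8 has made 48% of its change in bond order, C2-N4 has made 41% of its change in bond order, and N4-C8 has made 37% of its change in bond order. Worth noting beside these: on average the three forming and breaking bonds stand at 42% of their change in bond order, with a synchronicity of 0.93 at the transition state. As to where the saddle point sits, the blind forecast that the transition state would be central holds: the transition state is central.

Energies to finish. The product side comes out with a reaction energy of -12.1 kcal/mol. The way back has a 55.9 kcal/mol reverse barrier above the product. In the forward direction the calculation gives a barrier of 43.9 kcal/mol above the separate reactants. For this height, the blind forecast of 75.0 kcal/mol for the barrier came out 31.1 kcal/mol too high.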